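The reactant `N#C[c:4]1nc[cH:7][nH:9]1` is a five-membered ring holding two nitrogen atoms. C4 carries a cyano group and sits between the two ring nitrogens. One of these is N9, which bears a hydrogen of its own. On the other side of N9 lies C7, a ring carbon that carries H7.

What does the step do with these atoms? In the product `N#C[C:4]1=NC=[C-:7][NH2+:9]1` the former H7 stands on N9. The C7-H7 bond breaks and the N9-H7 bond forms, a shift of one hydrogen between two neighbouring ring atoms. As drawn, N9 then holds two hydrogens and a positive formal charge, and C7 is left with a negative formal charge and with nothing attached outside the ring. The cyano group on C4 is drawn the same on both sides.

What shape does the saddle point take? H7 leaves C7 for N9 while C7 and N9 stay bonded to each other, so C7, H7 and N9 form a three-membered ring at the saddle point. C4 lies outside that ring, and with it the C4-N9 bond.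

Where were the structures found? The saddle point and the minima on both sides of it were optimised at B3LYP-D3(BJ)/def2-SVP in the gas phase. Every other level named below is a single point on those structures.

How high is the barrier, and what does each of the other levels make of it? A convention is needed before any energy: energies are given in electronic energy at B3LYP-D3(BJ)/def2-SVP in the gas phase, unless something else is named, and a barrier is counted from the minimum at the reactant end of the path.

For the barriers, with the saddle point and the minima on both sides kept as optimised at B3LYP-D3(BJ)/def2-SVP, the barrier in electronic energy above the minimum at the reactant end of the path in the gas phase comes to 97.9 kcal/mol at B3LYP-D3(BJ)/def2-SVP, 98.3 kcal/mol at B3LYP/def2-SVP, 96.0 kcal/mol at M06-2X/def2-TZVP and 95.2 kcal/mol at ωB97M-V/def2-TZVP.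

What is the energy between the two minima of the path? The geometry's own level yields a reaction energy in electronic energy between the minima at the two ends of the path at B3LYP-D3(BJ)/def2-SVP in the gas phase that comes to 86.3 kcal/mol. With the dispersion term left out there is a reaction energy in electronic energy between the minima at the two ends of the path at B3LYP/def2-SVP//B3LYP-D3(BJ)/def2-SVP in the gas phase that comes to 86.9 kcal/mol. The next level in the series has a reaction energy in electronic energy between the minima at the two ends of the path at M06-2X/def2-TZVP//B3LYP-D3(BJ)/def2-SVP in the gas phase that comes to 84.6 kcal/mol. The remaining one returns a reaction energy in electronic energy between the minima at the two ends of the path at ωB97M-V/def2-TZVP//B3LYP-D3(BJ)/def2-SVP in the gas phase that comes to 83.4 kcal/mol.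

What does the dispersion term alone do to the barrier? Here, at B3LYP-D3(BJ)/def2-SVP, in electronic energy, the D3(BJ) dispersion term moves the barrier, counted from the minimum at the reactant end of the path, by 0.4 kcal/mol, which counts as about the same.

How does each single-point level with the other basis set stand against the geometry's own level? For one of them, going from B3LYP-D3(BJ)/def2-SVP to M06-2X/def2-TZVP//B3LYP-D3(BJ)/def2-SVP, in electronic energy in the gas phase, lowers the barrier, counted from the minimum at the reactant end of the path, by 1.8 kcal/mol.

For the other, going from B3LYP-D3(BJ)/def2-SVP to ωB97M-V/def2-TZVP//B3LYP-D3(BJ)/def2-SVP, in electronic energy in the gas phase, lowers the barrier, counted from the minimum at the reactant end of the path, by 2.7 kcal/mol.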